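Which bonds have to be made and broken in `O=c1o[cH:3][cH:8][cH:7][cH:5]1.C/[CH:1]=[CH:2]/C=O>>C[C@@H:1]1[C@@H:5]2C(=O)O[C@@H:3]([CH:8]=[CH:7]2)[C@H:2]1C=O`? The step drawn here, read from left to right, is a Diels-Alder reaction of a 2-pyrone with an alkene. Two bonds form, C5-C1 and C3-C2, and the drawing has no bond that breaks. The pyrone on the left is a six-membered ring of five carbons and one oxygen, with a carbonyl group on the carbon beside that oxygen. Its ring oxygen is bonded to C3 and its carbonyl carbon to C5, and each of these two labelled carbons bears one hydrogen. C8 and C7 complete the ring, with C8-C3 and C5-C7 drawn as its double bonds. The partner is an open-chain aldehyde of four carbons: C1 bears a methyl group, C2 bears the formyl group, and C1-C2 is the double bond. On the product side, C8-C3, C5-C7 and C1-C2 each drops to a single bond, and C7-C8 rises to a double bond. The product is one bicyclic molecule in which C3 and C5 are the bridgeheads, joined by three bridges of two atoms each: C8 and C7, C2 and C1, and the ring oxygen with the carbonyl carbon. Its drawing fixes the configuration at C1, C2, C3 and C5. Both levels are run on one set of geometries, from B3LYP-D3(BJ)/def2-SVP; by reaction energy is meant the difference between the separate, relaxed molecules of the two sides; the comparison is of electronic energies in the gas phase. At B3LYP-D3(BJ)/def2-SVP this step's reaction energy is -20.6 kcal/mol; at ωB97M-V/def2-TZVP it is -26.2 kcal/mol: a shift of -5.6 kcal/mol. Within the class, over 317 counted steps, the median shift is -5.2 kcal/mol, with eight of ten between -6.4 kcal/mol and -4.2 kcal/mol; among those counted, this step lies inside that span. For a further step of this class, its reaction energy at B3LYP-D3(BJ)/def2-SVP less 5.2 kcal/mol stands for the one at ωB97M-V/def2-TZVP, usually to within 1.2 kcal/mol (how far the span above reaches from its median); the margin is on the shift between the two levels alone, not on how accurate either level is. On this step: -20.6 kcal/mol less 5.2 kcal/mol gives -25.8 kcal/mol; the calculation at ωB97M-V/def2-TZVP has -26.2 kcal/mol, a gap of 0.4 kcal/mol, inside the margin.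

How often such an estimate holds was counted on some computed cases of the class; for further cases it may hold less often.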